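Which bonds have to be made and broken in `COC(=O)[C:1]1=[C:8](c2ccccc2)[O:2][C:7](=[O:6])[C:5]1=[O:9]>>COC(=O)[C:1]([C:8](c1ccccc1)=[O:2])=[C:5]=[O:9].[C-:7]#[O+:6]`?

The bonds that break are O2-C7 and C7-C5, and no bond forms between atoms that stand apart in the reactant. The step drawn here, read from left to right, is a loss of carbon monoxide from a furan-2,3-dione to an alpha-oxoketene. The reactant is a five-membered ring of C1, C8, O2, C7 and C5. C1 carries the methyl ester group, and C8 carries the phenyl group and the ring oxygen O2. C7 is a carbonyl carbon, double-bonded to O6 and joined to O2 and C5. C5 is a second carbonyl carbon, double-bonded to O9 and joined to C1. Cutting O2-C7 and C7-C5 takes C7 and O6 out of the ring as the second product. C7-O6 rises to a triple bond in that molecule, drawn with a negative charge on C7 and a positive charge on O6. The ring is open at O2, and O2-C8 rises to a double bond. C8 is then a ketone carbon bearing the phenyl group, and C1-C8, the ring's double bond, drops to a single bond. C5-C1 rises to a double bond. C5 ends with two double bonds, one to C1 and one to O9, as the central carbon of the ketene, and C1 holds the ester carbon, C8 and C5 as its three partners.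

The zero of every barrier is the reactant at its lowest located minimum; all barriers rest on electronic energies from B3LYP-D3(BJ)/def2-SVP; no structure was relaxed in a solvent model: each such model acts on the gas-phase geometries as they are. This step's barrier is 31.2 kcal/mol in the gas phase and 32.8 kcal/mol in a conductor-like polarizable continuum model of acetonitrile; that makes a shift of +1.6 kcal/mol. Looking at all 368 counted steps of this class, a median shift of +3.1 kcal/mol is found, and a span of +1.8 kcal/mol to +3.7 kcal/mol for eight of ten; this step, itself counted, lies below that span. Where a further step of this class comes in, the barrier in the conductor-like model of acetonitrile is estimated as the one in the gas phase plus 3.1 kcal/mol, in most cases within 1.3 kcal/mol, the span's greatest distance from the median; the margin speaks of the shift alone and leaves open whether the continuum model is right. With this step's own numbers the rule reads 31.2 kcal/mol plus 3.1 kcal/mol, or 34.3 kcal/mol, and the calculation in the conductor-like model of acetonitrile has 32.8 kcal/mol; the two lie 1.5 kcal/mol apart, outside the margin; without the 3.1 kcal/mol of the rule the gap is 1.6 kcal/mol.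

How often such an estimate holds was counted on some computed cases of the class; for further cases it may hold less often.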